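Start with what sits on the reacting atoms, which you can read straight from the two molecules. In the imine `[H]/[N:5]=[CH:7]\C`, C7 carries a methyl group and a hydrogen, and N5 carries a hydrogen. In N-hydroxyformamide, `O=[CH:2][NH:9]O`, C2 carries the carbonyl oxygen and a hydrogen, and N9 carries a hydroxyl group and a hydrogen. Take the whole step as drawn: `[H]/[N:5]=[CH:7]\C.O=[CH:2][NH:9]O>>C[C@@H:7]([NH:5][NH:9]O)[CH:2]=O`.

This step is classed by the bonds that change in it: a carbon-carbon bond forms, a nitrogen-nitrogen bond forms, a carbon-nitrogen bond breaks and a carbon-nitrogen double bond becomes a single bond; the other members are steps that start from two molecules, taken from a public data set and computed anew, that share this pattern. For the class it counts which bonds change and which of them share an atom, nothing else in the molecules; no member has more than 10 non-hydrogen atoms.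

Which atoms change partners? You have C2 bonded to N9 in one molecule and C7 doubly bonded to N5 in the other. C2-N9 breaks, the link that held the formyl group on nitrogen. C7-C2 forms, and N5-N9 forms. Each new bond joins an atom of one molecule to an atom of the other. C7-N5 drops to a single bond. What shape do the reacting atoms take on the way? At the saddle point C7, N5, N9 and C2 form a ring of four atoms. And where do you end up? In `C[C@H:7]([CH:2]=O)[NH:5][NH:9]O`, C7 is a stereocentre that bears the formyl group and N5, and the new link between N5 and N9 gives a chain of two nitrogens that ends in the hydroxyl group on N9.

On geometries from B3LYP-D3(BJ)/def2-SVP throughout: electronic energies in the gas phase, with barriers from the separated molecules. This step's barrier is 72.0 kcal/mol at M06-2X/def2-TZVP and 70.6 kcal/mol at ωB97M-V/def2-TZVP: it moves by -1.4 kcal/mol. Of its class 44 steps are computed alike: for them that move has a median of -1.7 kcal/mol, and eight of ten lie between -2.5 kcal/mol and -0.9 kcal/mol: this step lies inside that span. What carries over to a next step computed alike is the barrier at M06-2X/def2-TZVP plus the class's median, with an allowance of 0.8 kcal/mol, as an estimate of the barrier at ωB97M-V/def2-TZVP: the sum lay that near in eight of ten or more of the steps counted. With nothing added this step's barriers at M06-2X/def2-TZVP and at ωB97M-V/def2-TZVP lie 1.4 kcal/mol apart; the class's median added gives a sum of 70.3 kcal/mol, 0.3 kcal/mol away: within the allowance. This step belongs to the 44 steps counted.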